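`N#Cc1cccc([C:5]#[N+:2][O-:1])c1.CC(=O)[C:7]#[CH:3]`

Five atoms make up the ring in which the bonds change: O1, N2 and C5 from one partner, C3 and C7 from the other. The reaction as drawn runs `N#Cc1cccc([C:5]#[N+:2][O-:1])c1.CC(=O)[C:7]#[CH:3]>>CC(=O)[c:7]1[c:5](-c2cccc(C#N)c2)[n:2][o:1][cH:3]1`. As drawn, from left to right, this step is a 1,3-dipolar cycloaddition of a nitrile oxide to an alkyne.

The nitrile oxide is `N#Cc1cccc([C:5]#[N+:2][O-:1])c1`. Its reacting atoms stand in a row, C5, N2, O1: C5 is triple-bonded to N2, N2 bears a formal plus charge and O1 a formal minus charge. C5 also carries a benzene ring, and that ring holds a cyano group in the position meta to C5. The alkyne is `[CH:3]#[C:7]C(C)=O`, with the triple bond C7-C3. C7 carries the acetyl group, and C3 carries a hydrogen atom.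

Two bonds form: C5-C7 and O1-C3. Through them the row of three atoms and the pair of two close into one ring, and the atoms round that ring read O1, N2, C5, C7, C3. The result is `CC(=O)[c:7]1[cH:3][o:1][n:2][c:5]1-c1cccc(C#N)c1`, in which C7 carries the acetyl group, C5 the benzene ring and C3 its hydrogen atom. C5-N2 and C7-C3, drawn triple in the reactants, stand there as ring bonds.

Two conventions hold for the path. The level is B3LYP-D3(BJ)/def2-SVP in the gas phase, the energies are given in electronic energy and a barrier is counted from the complex of the two partners, unless something else is named. By bond order is meant the Wiberg bond order in the IAO basis, by charge the IAO charge.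

The bonds to look at on the climb are C5-C7 and O1-C3. What lengths and bond orders do they have at a point on the climb? Once 24% of the stretch of the path in which the bonds change lies behind, the electronic energy at B3LYP-D3(BJ)/def2-SVP in the gas phase has come to 13.8 kcal/mol above the complex of the two partners; C5-C7 measures 2.35 Å (bond order 0.19), O1-C3 measures 2.20 Å (0.22).

Where does the transition state lie? The transition state comes at 28% of the stretch of the path in which the bonds change.

How high is the barrier? The calculation gives a barrier of 14.0 kcal/mol at B3LYP-D3(BJ)/def2-SVP in the gas phase, in electronic energy, above the complex of the two partners. Beside it stands a barrier of 15.7 kcal/mol at ωB97M-V/def2-TZVP//B3LYP-D3(BJ)/def2-SVP in the gas phase, in electronic energy, above the complex of the two partners.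

How far have the two forming bonds come at the transition state? Early or late is judged here by the bond orders: on average the two forming bonds have come 20% of their way at the transition state (early under 40%, late over 60%), which makes it early; the place on the way, in per cent of the stretch, is a second measure. Along the path the bonds change in one stage.

At a point beyond the transition state, C5-C7 and O1-C3 are the bonds to read again. Once 96% of the stretch of the path in which the bonds change lies behind, the electronic energy at B3LYP-D3(BJ)/def2-SVP in the gas phase has come to 57.5 kcal/mol below the complex of the two partners; C5-C7 measures 1.54 Å (bond order 1.11), O1-C3 measures 1.44 Å (1.07). At 96% of that stretch the path is not yet at its end: the energy there lies 18.7 kcal/mol above the minimum at the product end of the path. For the whole step, the calculation finds a -76.2 kcal/mol reaction energy at B3LYP-D3(BJ)/def2-SVP in the gas phase, in electronic energy, between the minima at the two ends of the path.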